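I start with the drawing: `Cl/[CH:7]=[CH:9]/[CH:8]=[CH:3]/COC/[CH:6]=[CH:2]/Cl>>Cl[C@H:7]1[CH:9]=[CH:8][C@H:3]2COC[C@H:6]2[C@@H:2]1Cl`. C7 carries a chlorine. C2 carries a chlorine too. C9 and C8 carry only hydrogen. C3 is bonded to a methylene group, and C6 is bonded to another one. One oxygen joins those two methylene groups, so the chain links the two reacting ends. I see a conjugated diene running through C7, C9, C8 and C3, and an alkene at C6 and C2.

Now the changes. C7-C2 forms. C3-C6 forms. C9-C8 rises to a double bond. C7-C9 drops to a single bond. C8-C3 drops to a single bond. C2-C6 drops to a single bond. The product holds a six-membered carbon ring fused to a five-membered ring with the oxygen in it. The step drawn here, read from left to right, is an intramolecular Diels-Alder reaction. The saddle point has a cis ring fusion.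

What would one expect from this? The forecaster reasoned that the chlorine on C2 left the alkene a weak partner. It expected the electronic push to be largely absent. It thought the chlorine on C7 would get in the way at a forming bond. It expected the ether tether to hold the two partners close. The forecaster judged that these effects would balance to a barrier above that of an activated intramolecular case. The forecaster reasoned that two pi bonds becoming two sigma bonds would release plenty of energy. It expected the new five-membered ring to pay some of that back. It expected some repulsion between the chlorines on adjacent saturated carbons.

Time to commit to a convention: energies are given in electronic energy at ωB97M-V/def2-TZVP//B3LYP-D3(BJ)/def2-SVP in the gas phase and a barrier is counted from the reactant at its lowest located minimum, unless something else is named. The calculation gives a barrier of 28.4 kcal/mol in electronic energy above the reactant at its lowest located minimum at ωB97M-V/def2-TZVP//B3LYP-D3(BJ)/def2-SVP in the gas phase. For this climb, the blind forecast of 27.0 kcal/mol for the barrier in electronic energy above the reactant at its lowest located minimum at ωB97M-V/def2-TZVP//B3LYP-D3(BJ)/def2-SVP in the gas phase proved 1.4 kcal/mol too low, which counts as a hit.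

I go through the kinds of energy one at a time. Next I take the zero-point energy and write down a barrier of 29.0 kcal/mol in electronic energy with zero-point energy above the reactant at its lowest located minimum at ωB97M-V/def2-TZVP//B3LYP-D3(BJ)/def2-SVP in the gas phase. Enthalpy comes after that, and I note a barrier of 27.8 kcal/mol in enthalpy above the reactant at its lowest located minimum at ωB97M-V/def2-TZVP//B3LYP-D3(BJ)/def2-SVP in the gas phase. Going from electronic energy to enthalpy at B3LYP-D3(BJ)/def2-SVP in the gas phase moves the barrier, counted from the reactant at its lowest located minimum, by 0.6 kcal/mol: the two values count as about the same.

Now free energy. The harmonic treatment arrives at a barrier of 31.9 kcal/mol in free energy (harmonic, 1 atm) above the reactant at its lowest located minimum at ωB97M-V/def2-TZVP//B3LYP-D3(BJ)/def2-SVP in the gas phase. Going from electronic energy to free energy (harmonic, 1 atm) at B3LYP-D3(BJ)/def2-SVP in the gas phase raises the barrier, counted from the reactant at its lowest located minimum, by 3.5 kcal/mol. I treat the low modes after Grimme and reach a barrier of 31.1 kcal/mol in free energy (low modes after Grimme, 1 atm) above the reactant at its lowest located minimum at ωB97M-V/def2-TZVP//B3LYP-D3(BJ)/def2-SVP in the gas phase.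

One setting remains. For a dissolved species, the standard state of a free energy is the reference concentration to which that species is referred. I switch to it and write a barrier of 31.9 kcal/mol in free energy (harmonic, 1 M) above the reactant at its lowest located minimum at ωB97M-V/def2-TZVP//B3LYP-D3(BJ)/def2-SVP in the gas phase. The low-mode treatment on that footing stands at a barrier of 31.1 kcal/mol in free energy (low modes after Grimme, 1 M) above the reactant at its lowest located minimum at ωB97M-V/def2-TZVP//B3LYP-D3(BJ)/def2-SVP in the gas phase.

Where does the step lead? The path has a reaction energy that comes to -44.0 kcal/mol in electronic energy between the minima at the two ends of the path at ωB97M-V/def2-TZVP//B3LYP-D3(BJ)/def2-SVP in the gas phase. The step shows a reaction energy that comes to -39.5 kcal/mol in electronic energy between the minima at the two ends of the path at B3LYP-D3(BJ)/def2-SVP in the gas phase. The calculation reports a reaction energy that comes to -40.4 kcal/mol in electronic energy between the reactant and the product, each at its lowest located minimum at ωB97M-V/def2-TZVP//B3LYP-D3(BJ)/def2-SVP in the gas phase. The blind forecast of -33.0 kcal/mol for the reaction energy in electronic energy between the reactant and the product, each at its lowest located minimum at ωB97M-V/def2-TZVP//B3LYP-D3(BJ)/def2-SVP in the gas phase proved 7.4 kcal/mol too high.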